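In the reaction `C[O:7][CH2:2][CH:6](N)[NH:4]N>>C[O:7][CH:6](N)[CH2:2][NH:4]N`, a methoxy group sits on the methylene carbon C2, and its neighbour C6 carries one hydrogen, an amino group and the hydrazine nitrogen N4. Sorted by what happens to the bonds, this step stands with steps that start from one molecule, from two public data sets, recomputed alike, in which likewise a carbon-nitrogen bond forms, a carbon-oxygen bond forms, a carbon-nitrogen bond breaks and a carbon-oxygen bond breaks. Membership goes by the changing bonds and by which of them share an atom, not by what else the molecule bears; the largest member has 10 non-hydrogen atoms. The reactant is an open chain with no ring and no formal charge. O7 bears a methyl group and is bonded to C2. N4 bears one hydrogen and a terminal amino group and is bonded to C6. C2 and C6 are bonded to each other, which places O7 and N4 on adjacent carbons, with two nitrogens on C6 and one oxygen on C2. Four bonds change in this step: two break and two form. C2-O7 breaks, and C6-N4 breaks. At the saddle point the reacting atoms C2, N4, C6 and O7 form a ring of four atoms. New in the product are the bonds C2-N4 and C6-O7: C6 now bears the methoxy group, the amino group and one hydrogen, and C2 bears the hydrazine unit and two hydrogens. The product is an isomer of the reactant in which the methoxy and hydrazine units have exchanged carbons. Geometries from B3LYP-D3(BJ)/def2-SVP; on them electronic energies in the gas phase, barriers from the minimum at the reactant end of the path. -3.2 kcal/mol: by so much this step's barrier moves from M06-2X/def2-TZVP, 89.4 kcal/mol, to ωB97M-V/def2-TZVP, 86.2 kcal/mol. For that change the class's median is -2.1 kcal/mol over 107 steps computed alike; eight of ten lie between -3.6 kcal/mol and -0.8 kcal/mol; this step lies inside that span. Take the barrier at M06-2X/def2-TZVP of a next step computed alike and add the median of its class; the barrier at ωB97M-V/def2-TZVP should lie within 1.5 kcal/mol of that: of the steps counted, eight of ten or more bear that out. 3.2 kcal/mol is this step's miss with nothing added, 1.1 kcal/mol its miss with the median added (89.4 kcal/mol gives 87.3 kcal/mol, against 86.2 kcal/mol at ωB97M-V/def2-TZVP); the second is within the allowance. The 107 steps counted include this step.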